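Notes to self, from the structures alone: `O=[N+]([O-])c1cccc([N:2]=[N+:5]=[N-:7])c1.FC(F)C[C:8]#[CH:1]>>O=[N+]([O-])c1cccc(-[n:2]2[n:5][n:7][cH:1][c:8]2CC(F)F)c1`.

The forecaster's first thought was that the two azide ends would reach over the triple bond and close a ring. The step drawn here, read from left to right, is a 1,3-dipolar cycloaddition of an azide to an alkyne. Partner A is `[N-:7]=[N+:5]=[N:2]c1cccc([N+](=O)[O-])c1`, which bears N2, N5 and N7, and partner B is `[CH:1]#[C:8]CC(F)F`, which bears C1 and C8. Reading the drawing: N2 carries the aryl ring with its nitro group, N7 is the free end of the azide, C8 carries the difluoroethyl chain and C1 is the terminal carbon. The new bonds are N2-C8 and N7-C1.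

The forecaster judged both partners to be only weakly activated. It reasoned that the nitro group would lower the azide's orbitals somewhat and that the chain would withdraw only mildly at C8. No strongly polarized pairing should then be there to help. The linear azide would have to bend, and the alkyne would have to start distorting toward the ring, before the new bonds gave much back. The forecaster guessed a barrier from that cost, counted from the encounter complex.

For the geometry, the forecaster reasoned that the terminal carbon C1 was the more exposed end of the alkyne. N7-C1 should therefore form ahead of N2-C8. C8 would have the aryl ring on one side and the difluoroethyl chain on the other, and the forecaster expected that to hold N2-C8 back. The forecaster guessed a length for each partial bond. Both bonds should be long of their final lengths at the saddle point, and the bending should be in place by then. The forecaster concluded that the transition state would be central.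

Now the calculation. The path has a single stage. The saddle point on that path has N7-C1 measuring 2.07 Å at the transition state. The forecast of 2.15 Å for N7-C1 came out 0.08 Å too long, which counts as a hit. Its other forming bond is N2-C8 measuring 2.28 Å. The forecast of 2.30 Å for N2-C8 came out 0.02 Å too long, which counts as a hit. For scale, the finished ring has N7-C1 measuring 1.36 Å at the product end of the path and N2-C8 measuring 1.37 Å.

A convention before going on: by bond order is meant the Wiberg bond order in the IAO basis, by charge the IAO charge, at B3LYP-D3(BJ)/def2-SVP. With that settled, the saddle point has N2-C8 with a bond order of 0.24 at the transition state and N7-C1 with a bond order of 0.35. The old multiple bonds appear there as N5-N7 with a bond order of 2.10 and C8-C1 with a bond order of 2.52. N2-C8 stands at 20% of its change in bond order, and N7-C1 stands at 26% of its change in bond order. The two forming bonds have made 23% of their change in bond order on average. The blind forecast that the transition state would be central does not hold: this is an early transition state.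

For the charges, the aryl-bearing azide end has -0.26 e on N2 at the reactant end of the path and -0.19 e on N2 at the transition state. Its alkyne contact has -0.03 e on C8 at the reactant end of the path and 0.00 e on C8 at the transition state.

Energies last. Unless something else is named, an energy here is an electronic energy at ωB97M-V/def2-TZVP on geometries from B3LYP-D3(BJ)/def2-SVP in the gas phase and a barrier is counted from the complex of the two partners. The whole step comes with a -64.9 kcal/mol reaction energy between the minima at the two ends of the path, in electronic energy at ωB97M-V/def2-TZVP//B3LYP-D3(BJ)/def2-SVP in the gas phase. Distortion next. The electronic distortion energy of partner A at B3LYP-D3(BJ)/def2-SVP in the gas phase, 19.6 kcal/mol, is larger than that of partner B, 9.2 kcal/mol. The 19.6 kcal/mol of electronic energy to distort partner A, the 9.2 kcal/mol of electronic energy to distort partner B and the electronic interaction energy of -15.8 kcal/mol between them add up to the barrier of 13.0 kcal/mol in electronic energy above the separated molecules at B3LYP-D3(BJ)/def2-SVP in the gas phase. And for the height of this step, the calculation gives a 25.3 kcal/mol barrier above the complex of the two partners, in electronic energy at ωB97M-V/def2-TZVP//B3LYP-D3(BJ)/def2-SVP in the gas phase. The blind forecast of 25.0 kcal/mol for the barrier in electronic energy above the complex of the two partners at ωB97M-V/def2-TZVP//B3LYP-D3(BJ)/def2-SVP in the gas phase came out 0.3 kcal/mol too low, which counts as a hit.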